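A: Here are the bonds to account for in `O=C1OCCc2c1cccc2/[CH:8]=[N:3]/c1ccc(F)cc1.O=[C:9]([C@@H]1CCC[N:1]1[C:4]1=[CH:2]COCC1)[OH:7]>>O=C1OCCc2c1cccc2[C@H:8]([NH:3]c1ccc(F)cc1)[C@@H:2]1COCC/[C:4]1=[N+:1]1/CCC[C@H]1[C:9](=O)[O-:7]`: C8-C2 forms, N3-H7 forms, and H7-O7 breaks.

B: What happens to the double bonds?

A: C4-C2 drops to a single bond, C8-N3 drops to a single bond, and N1-C4 rises to a double bond.

B: Where does each reacting atom sit?

A: N3 bears a fluorophenyl group, and C8 is joined to the benzene ring of the lactone. The pyranone proline enamine has a five-membered ring holding its nitrogen and a six-membered ring holding one oxygen. H7 sits on O7 of its acid group. In the product, the former H7 sits on N3, N1 carries a positive charge and O7 a negative one.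

A: The drawing shows an addition of a proline enamine to an imine.

B: How high is the barrier, and which of its possible numbers are we quoting?

A: One convention for now: barriers are measured from the separated molecules and given as gas-phase electronic energy, save where noted. Geometries and energies come from OrbMol v2, a neural network potential.

B: And the number itself?

A: The calculation assigns the step a 7.8 kcal/mol barrier in electronic energy above the separated molecules. Only one starting conformer was followed.

B: Which other kind of energy can stand beside that?

A: Free energy can, and the step then has a 25.0 kcal/mol barrier in free energy (298 K, 1 atm, low modes after Grimme) above the separated molecules. Put as a shift, the barrier, counted from the separated molecules, rises by 17.2 kcal/mol when free energy takes the place of electronic energy. Most of that rise is the price of joining two freely moving molecules into one.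

B: What does the treatment of the low modes do?

A: Each vibration's entropy is placed between that of a harmonic oscillator and that of a free rotor, nearer the rotor the softer the vibration, while zero-point energy and enthalpy stay harmonic.

B: Now the zero of the count. With two partners, how far apart do the possible zeros lie?

A: Counted from the complex of the two partners the barrier in electronic energy is 13.5 kcal/mol higher than counted from the separated molecules. The computed value is then a 21.3 kcal/mol barrier in electronic energy above the complex of the two partners. Beside it stands a 22.9 kcal/mol barrier in free energy above the complex of the two partners.

B: And where does the step lead?

A: The step has a reaction energy that comes to 0.6 kcal/mol in electronic energy between the minima at the two ends of the path (a count from the complex of the reactants, not from the separated molecules). The potential was trained to reproduce ωB97M-V/def2-TZVPD. The energy of the saddle point was lowered by three tenths of a kcal/mol, a correction fitted to DFT on steps of this kind.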